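How far is the barrier of this step corrected, and what margin do I keep on a further step of its class?

Start with the groups on the reacting atoms in `C=[CH:2]O.C=[C:7](C)[O:9]C>>C[OH:9].C=[C:2](O)[C:7](=C)C`: C2 carries a hydroxyl group, the hydrogen H2 and a double bond to a methylene end, while C7 carries a methyl group, a double bond to a methylene end and the oxygen O9, which links C7 to a second methyl group. The class of this step gathers steps that start from two molecules, drawn from a public data set and recomputed at one level, in each of which, as here, a carbon-carbon bond forms, a hydrogen-oxygen bond forms, a carbon-hydrogen bond breaks and a carbon-oxygen bond breaks. The class takes in which changing bonds share an atom and leaves out all else in a structure; in size the members go up to 10 non-hydrogen atoms.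

Now take the two molecules in turn. The one that holds C2 is ethenol, `C=[CH:2]O`, an enol, and here C2-H2 breaks. The one that holds C7 is an enol ether, `C=[C:7](C)[O:9]C`, and here C7-O9 breaks, which takes the methoxy group off that carbon. H2 then sits on that oxygen: O9-H2 forms, and the oxygen leaves as methanol, `C[OH:9]`. At the saddle point the reacting atoms C2, H2, O9 and C7 form a ring of four atoms. C7-C2 forms as the new carbon-carbon bond. The product `C=[C:7](C)[C:2](=C)O` is a conjugated diene in which that bond links the two double bonds, with C2 now bearing the hydroxyl group and C7 the methyl group.

Measured from the separated molecules, the two barriers share one level, B3LYP-D3(BJ)/def2-SVP in the gas phase, which also gave geometries and harmonic frequencies; in this class two molecules meet at the saddle point. Vibrations keep half a quantum each even at absolute zero: the zero-point energy; its change on the way to the saddle point goes into the barrier. This step's barrier: 81.6 kcal/mol in electronic energy, 77.7 kcal/mol with zero-point energy; the correction is -3.9 kcal/mol. Four in five of 71 counted steps of the class show a correction from -4.0 kcal/mol to -2.1 kcal/mol, median -3.0 kcal/mol; this step's correction lies inside that range. To estimate a further step of this class, take 3.0 kcal/mol off its electronic barrier and expect to be within 1.0 kcal/mol, as for at least four in five counted steps. 81.6 kcal/mol less 3.0 kcal/mol leaves 78.6 kcal/mol; computed: 77.7 kcal/mol; the gap, 0.9 kcal/mol, lies inside the margin.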